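Across `C[Se@@:3](=[O:9])[C@H:2]1CC[CH2:1]1>>C[Se:3][OH:9].C1C[CH:1]=[CH:2]1`, H1-O9 forms. H1-C1 breaks. C2-Se3 breaks. As drawn, from left to right, this step is a selenoxide syn elimination.

What is the reactant? It is the single neutral molecule `C[Se@@](=O)C1CCC1`, a cyclobutane ring of four carbons with one selenium substituent and no formal charges as drawn. Se3 bears three groups: a methyl group, O9 through a double bond, and the ring carbon C2. Se3 is drawn as a stereocentre; the stereo mark on C2 comes only from the atom labels.

What sits at the two ring carbons that react? C2 holds Se3, one hydrogen and two ring bonds, one of them to C1 and the other to a methylene carbon. C1 is a methylene carbon itself: it holds H1, a second hydrogen and two ring bonds, one to C2 and the other to the remaining methylene carbon. Those two remaining ring carbons stand outside the list of changing bonds.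

How are the atoms that exchange H1 connected? In the reactant, O9 and H1 stand four bonds apart, along the chain from O9 to Se3, on to C2, on to C1 and out to H1.

What is new on the product side? Two neutral molecules leave the step. In `[CH:1]1=[CH:2]CC1`, the four-membered ring is intact and C1-C2 rises to a double bond, with one hydrogen left on each of C1 and C2. In `C[Se:3][OH:9]`, Se3 bears the methyl group and O9, Se3-O9 drops to a single bond, and O9 now bears the former H1.

Geometries from B3LYP-D3(BJ)/def2-SVP; on them electronic energies in the gas phase, barriers from the reactant at its lowest located minimum. 22.4 kcal/mol at B3LYP-D3(BJ)/def2-SVP, 30.1 kcal/mol at ωB97M-V/def2-TZVP: this step's barrier moves by +7.7 kcal/mol between the two. Among the 35 steps of its class computed alike the median move is +7.7 kcal/mol; between +6.2 kcal/mol and +8.5 kcal/mol lie eight of ten: this step lies inside that span. In eight of ten or more of these steps the class's median, added to the barrier at B3LYP-D3(BJ)/def2-SVP, gave the barrier at ωB97M-V/def2-TZVP to within 1.5 kcal/mol: on a next step of the class computed alike allow for that much. For this step too the sum came within the allowance: 30.1 kcal/mol, 0.0 kcal/mol from its barrier at ωB97M-V/def2-TZVP; with nothing added the two barriers lie 7.7 kcal/mol apart; this step is one of the 35 steps counted.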